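`CC(C)C[C@H:5](C)[C:9](=O)[CH:2]=[N+:7]=[N-:6]>>CC(C)C[C@H:5](C)[CH:2]=[C:9]=O.[N:7]#[N:6]`

`C[C@@H:5](C1OCCO1)[C:9](=O)[CH:2]=[N+:7]=[N-:6]>>C[C@@H:5](C1OCCO1)[CH:2]=[C:9]=O.[N:7]#[N:6]`

As drawn, from left to right, either reaction is a Wolff rearrangement.

Both the isobutyl member and the 1,3-dioxolan-2-yl member start from a diazo ketone with one common reacting core: the carbonyl carbon C9 is bonded to the diazo carbon C2, which bears one hydrogen and is bonded to N7, and N7 is bonded to the terminal nitrogen N6. On its other side, C9 is bonded to C5, a stereocentre that bears a hydrogen and a methyl group. As drawn, one bond forms and two break in each reaction: C5-C2 forms, C5-C9 breaks and C2-N7 breaks. In the same step, C9-C2 rises to a double bond and N7-N6 to a triple bond. The one group that is changed sits on C5, an atom that both gains and loses a bond. In the isobutyl member, C5 carries a methylene carbon that leads on to a carbon with two methyl groups; in the 1,3-dioxolan-2-yl member, C5 carries a ring carbon standing between two oxygens. That ring has five atoms, two of them oxygen. Each reaction gives two products: dinitrogen, from N7 and N6, and a ketene in which C2 bears a hydrogen and C5, C9 bears the oxygen, and the varied group stays on C5.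

Both kinds of energy are computed on one set of geometries, optimised at B3LYP-D3(BJ)/def2-SVP, with the harmonic frequencies from there; two barriers that lie 1.0 kcal/mol or less apart count as too close to call; every barrier below is computed at B3LYP-D3(BJ)/def2-SVP in the gas phase; both members' barriers are counted from the reactant at its lowest located minimum; for the free energies every molecule counts as an ideal gas at 1 atm and 298.15 K. The isobutyl member comes to a barrier of 42.6 kcal/mol in electronic energy, the 1,3-dioxolan-2-yl member to one of 43.2 kcal/mol: 0.6 kcal/mol apart, and so too close to call. In free energy, the isobutyl member has a barrier of 38.6 kcal/mol and the 1,3-dioxolan-2-yl member one of 36.9 kcal/mol: the two lie 1.7 kcal/mol apart, and the 1,3-dioxolan-2-yl member has the lower barrier. The isobutyl member's barrier moves by -4.0 kcal/mol from electronic energy to free energy, the 1,3-dioxolan-2-yl member's by -6.3 kcal/mol; the gap, the 1,3-dioxolan-2-yl member's barrier less the isobutyl member's, goes from +0.6 kcal/mol to -1.7 kcal/mol: a move of 2.3 kcal/mol. Taking the counted pairs of the class together, 65 pairs of 69 reactions, 5.0 kcal/mol is the median size of a barrier's move and 1.0 kcal/mol that of a gap's; eight of ten gaps move by 1.9 kcal/mol or less; of the 24 pairs with a called gap in electronic energy the order is the same in free energy for 16, the other way round for 1 and too close to call for 7; this pair is among those counted. When a further pair of the class is taken up, the gap in free energy is usually found within 1.9 kcal/mol of the gap in electronic energy; a barrier by itself moves by 5.0 kcal/mol in the median, at least twice as far as a gap (1.0 kcal/mol); the 1.9 kcal/mol comes from the spread of the gaps' moves and says nothing of the error of the harmonic treatment. For this pair the gap's move is 2.3 kcal/mol: beyond the 1.9 kcal/mol that covers eight cases of ten; too close to call in electronic energy, the pair's order is called in free energy: the 1,3-dioxolan-2-yl member has the lower barrier.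

How often such an estimate holds was counted on some computed cases of the class; for further cases it may hold less often.

Outside that comparison, on the same geometries, the more reliable ωB97M-V/def2-TZVP gives electronic barriers of 32.7 kcal/mol for the isobutyl member and 31.6 kcal/mol for the 1,3-dioxolan-2-yl member. By those values the 1,3-dioxolan-2-yl member has the lower barrier.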